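`[O:2]=[C:3]1[CH2:7][NH:8][CH2:1]1`

I start with the ring in which the bonds change: at the saddle point the reacting atoms form a ring of four atoms. I count them off: C3, C7, N8, C1. The oxygen O2 hangs on C3, outside that ring.

The reactant is `O=C1CNC1`, with labels `[O:2]=[C:3]1[CH2:7][NH:8][CH2:1]1`. The carbonyl carbon C3 holds two methylene groups, C7 and C1. Both of these are joined to the nitrogen N8, which carries one hydrogen.

Now the products. One is `[C-]#[O+]`. The other is `[CH2+:1][NH:8][CH2-:7]`, an open chain of three heavy atoms with N8 in the middle. As drawn, C7 carries a negative formal charge and C1 a positive one.

So I know what has to go. C3-C7 breaks. C3-C1 breaks. Two bonds are cut, and C3 leaves with O2. The drawing turns the O2-C3 double bond into a triple bond. No new bond appears between atoms that were apart.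

That is the whole step. I commit to it and move on.

The geometries were all found at B3LYP-D3(BJ)/def2-SVP: the saddle point and the minima on both sides of it. Every other level is a single point on those geometries.

My questions are these. How high is the barrier at the geometry's own level? What does each of the other levels give? By how much does the number move against the geometry's own level?

I need a convention before any energy: energies are given in electronic energy at B3LYP-D3(BJ)/def2-SVP in the gas phase, unless something else is named, and a barrier is counted from the minimum at the reactant end of the path.

Barriers come next, all four levels in a row: on the geometries optimised at B3LYP-D3(BJ)/def2-SVP, the saddle point's and those of the minima on both sides, the barrier in electronic energy above the minimum at the reactant end of the path in the gas phase comes to 37.5 kcal/mol at B3LYP-D3(BJ)/def2-SVP, 38.0 kcal/mol at B3LYP/def2-SVP, 39.7 kcal/mol at M06-2X/def2-TZVP and 42.0 kcal/mol at ωB97M-V/def2-TZVP.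

The reaction energies get a paragraph of their own. For the geometry's own level the calculation gives a 28.3 kcal/mol reaction energy in electronic energy between the minima at the two ends of the path at B3LYP-D3(BJ)/def2-SVP in the gas phase. Next comes a 28.2 kcal/mol reaction energy in electronic energy between the minima at the two ends of the path at B3LYP/def2-SVP//B3LYP-D3(BJ)/def2-SVP in the gas phase. Then the calculation gives a 27.6 kcal/mol reaction energy in electronic energy between the minima at the two ends of the path at M06-2X/def2-TZVP//B3LYP-D3(BJ)/def2-SVP in the gas phase. The fourth value is a 30.6 kcal/mol reaction energy in electronic energy between the minima at the two ends of the path at ωB97M-V/def2-TZVP//B3LYP-D3(BJ)/def2-SVP in the gas phase.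

Now the shifts of the barrier, in the same order of levels. According to the calculation, going from B3LYP-D3(BJ)/def2-SVP to B3LYP/def2-SVP//B3LYP-D3(BJ)/def2-SVP, in electronic energy in the gas phase, moves the barrier, counted from the minimum at the reactant end of the path, by 0.5 kcal/mol, which counts as about the same. On to the next level: going from B3LYP-D3(BJ)/def2-SVP to M06-2X/def2-TZVP//B3LYP-D3(BJ)/def2-SVP, in electronic energy in the gas phase, raises the barrier, counted from the minimum at the reactant end of the path, by 2.2 kcal/mol. And for the remaining level, going from B3LYP-D3(BJ)/def2-SVP to ωB97M-V/def2-TZVP//B3LYP-D3(BJ)/def2-SVP, in electronic energy in the gas phase, raises the barrier, counted from the minimum at the reactant end of the path, by 4.5 kcal/mol.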